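Look at the two molecules as drawn. In `C[N:5]=[O:2]` a methyl group sits on N5, and N5 carries a double bond to O2. In `O[CH:8]=[O:9]` C8 carries a hydroxyl group and a hydrogen, and it has a double bond to O9. Each molecule brings one double bond to the step. Which atoms meet? Write the reaction out and you can read it off: `C[N:5]=[O:2].O[CH:8]=[O:9]>>C[N:5]1[O:2][CH:8](O)[O:9]1`. Two bonds form, N5-O9 and O2-C8. N5-O2 drops to a single bond, and C8-O9 drops to a single bond.

What do you end up with? You get `C[N:5]1[O:2][CH:8](O)[O:9]1`, a ring of four atoms running through N5, O2, C8 and O9. Does any atom leave or move to a new partner outside that ring? No: the methyl group stays on N5, the hydroxyl group stays on C8, and the hydrogen of that hydroxyl group stays on its oxygen.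

Now take the path between the two ends. At the saddle point the reacting atoms form a ring of four atoms. That saddle point and the minima on both sides were optimised at B3LYP-D3(BJ)/def2-SVP, and every other level you meet here is a single point on those geometries. So you have two questions to put. How high does the saddle point stand above the two molecules? And how far does that number differ from level to level?

You need a convention for that: unless something else is named, an energy here is an electronic energy at B3LYP-D3(BJ)/def2-SVP in the gas phase, and a barrier is counted from the separated molecules. Start with the dispersion term: at B3LYP-D3(BJ)/def2-SVP, in electronic energy, the D3(BJ) dispersion term lowers the barrier, counted from the separated molecules, by 2.5 kcal/mol. Now turn to a different level. Set against B3LYP-D3(BJ)/def2-SVP, M06-2X/def2-TZVP//B3LYP-D3(BJ)/def2-SVP raises the barrier, counted from the separated molecules, by 4.6 kcal/mol, both in electronic energy in the gas phase. And the remaining level? Set against B3LYP-D3(BJ)/def2-SVP, ωB97M-V/def2-TZVP//B3LYP-D3(BJ)/def2-SVP raises the barrier, counted from the separated molecules, by 2.2 kcal/mol, both in electronic energy in the gas phase.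

You have the shifts, so what are the barriers themselves? The optimised saddle point carries a 55.4 kcal/mol barrier in electronic energy above the separated molecules at B3LYP-D3(BJ)/def2-SVP in the gas phase. Next, the calculation has a 57.9 kcal/mol barrier in electronic energy above the separated molecules at B3LYP/def2-SVP//B3LYP-D3(BJ)/def2-SVP in the gas phase. Then comes a 60.1 kcal/mol barrier in electronic energy above the separated molecules at M06-2X/def2-TZVP//B3LYP-D3(BJ)/def2-SVP in the gas phase. The series closes with a 57.6 kcal/mol barrier in electronic energy above the separated molecules at ωB97M-V/def2-TZVP//B3LYP-D3(BJ)/def2-SVP in the gas phase.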